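The forecaster had the drawn structures, the list of bonds that change, and the method and medium; it had no energy, no length and no bond order from the calculation. What the structures show is plain enough. The starting material `N[CH:8]1[NH:5][NH:4][CH2:9][CH2:6]1` is a saturated five-membered ring holding two neighbouring nitrogens, N5 and N4, and three carbons, C8, C6 and C9, with an amino group hanging on C8. The products are a three-atom fragment, `[H]/[N:5]=[NH+:4]/[CH2-:9]`, and a two-carbon fragment that keeps the amino group, `N[CH:8]=[CH2:6]`. To get there C9-C6 breaks and C8-N5 breaks. Within the two-carbon fragment C8-C6 rises to a double bond, and in the other fragment N5-N4 rises to a double bond. The three-atom product is drawn with a positive formal charge on N4 and a negative one on C9.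

The forecaster reasoned that two ordinary single bonds of a saturated ring are given up and that the new multiple bonds would pay back only as the ring opens. It reasoned that the charge-separated three-atom fragment should be costly to make. The saddle point was expected to sit toward the product side for that reason. The forecaster argued that the amino group on C8 should push its lone pair toward C8 as N5 leaves, and that C8-N5 would for that reason be the more stretched of the two at the saddle point. It thought that C9-C6 would get no such help and should be the less stretched one. For the barrier, the forecaster assumed the cost of the reaction itself plus some extra on top.

Now the calculation, starting with geometry. In the ring as it starts out, the optimised structure has C9-C6 measuring 1.56 Å at the reactant end of the path and C8-N5 measuring 1.46 Å. The reacting atoms form a ring of five atoms at the saddle point, and the path has a single stage. The carbon-carbon bond comes out there as C9-C6 measuring 2.27 Å at the transition state. On that distance, the forecast of 2.15 Å for C9-C6 came out 0.12 Å too short, which counts as a hit. The carbon-nitrogen bond next to the amino group appears as C8-N5 measuring 2.33 Å. The forecast of 2.40 Å for C8-N5 came out 0.07 Å too long, which counts as a hit. The saddle point carries a single imaginary frequency of 425i cm-1, and within that motion C9-C6 makes up 66% of the stretching of the two breaking bonds in the imaginary mode.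

Lengths tell only part of how much bonding is left. A word on terms: by bond order is meant the Wiberg bond order in the IAO basis, by charge the IAO charge, at B3LYP-D3(BJ)/def2-SVP. What remains of the two ring bonds is a bond order of 0.35 for C9-C6 at the transition state and a bond order of 0.29 for C8-N5. The bonds that are to become the multiple bonds of the fragments show a bond order of 1.54 for C8-C6 and a bond order of 1.27 for N5-N4, and beside them stands a bond order of 1.36 for C9-N4. Counted as progress, C9-C6 has covered 64% of the way to its product bond order, and C8-N5 has covered 71% of the way to its product bond order. For the pair, the two breaking bonds have made 67% of their change in bond order on average. As to where the saddle point lies along the path, the blind forecast that the transition state would be late holds: the transition state is late.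

That leaves the energies. For these, energies are given in electronic energy at ωB97M-V/def2-TZVP//B3LYP-D3(BJ)/def2-SVP in the gas phase, unless something else is named, and a barrier is counted from the minimum at the reactant end of the path. The ring opening into the two fragments has a reaction energy in electronic energy between the minima at the two ends of the path at ωB97M-V/def2-TZVP//B3LYP-D3(BJ)/def2-SVP in the gas phase that comes to 45.1 kcal/mol. The climb to the saddle point is a 60.3 kcal/mol barrier in electronic energy above the minimum at the reactant end of the path at ωB97M-V/def2-TZVP//B3LYP-D3(BJ)/def2-SVP in the gas phase. Against this figure, the blind forecast of 50.0 kcal/mol for the barrier in electronic energy above the minimum at the reactant end of the path at ωB97M-V/def2-TZVP//B3LYP-D3(BJ)/def2-SVP in the gas phase came out 10.3 kcal/mol too low.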